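The drawing `CC(=O)[CH:5]=[N+:1]=[N-:2].c1cc(C[C:6]#[CH:7])co1>>CC(=O)[C@H:5]1[N:1]=[N:2][CH:7]=[C:6]1Cc1ccoc1` puts an acetyl group on C5, and that carbon also carries one hydrogen and the nitrogen chain N1 and N2. On the other partner, C7 is the alkyne end with its hydrogen, and C6 carries a methylene group that leads to a furan ring. Two bonds form, C5-C6 and N2-C7, while C5-N1 drops to a single bond and C6-C7 drops from a triple to a double bond. C5, N1, N2, C7 and C6 then make a five-membered ring in the product.

The step drawn here, read from left to right, is a 1,3-dipolar cycloaddition of a diazo compound to an alkyne.

The forecaster reasoned that the acetyl group would pull electron density from the diazo unit and leave it less reactive. It thought the alkyne would be close to neutral, with the furylmethyl substituent acting as an ordinary alkyl-type group. From that the forecaster inferred a moderately matched pairing. The forecaster reasoned that two pi bonds passing into two sigma bonds would make the reaction strongly exothermic. It thought the saturated carbon of the new ring would temper that.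

How high is the climb, and from what zero? To put a figure on it, what follows is electronic energy at ωB97M-V/def2-TZVP on geometries from B3LYP-D3(BJ)/def2-SVP in the gas phase, with each barrier counted from the separated molecules, wherever nothing else is named. The saddle point stands at a barrier that comes to 16.5 kcal/mol above the separated molecules, in electronic energy at ωB97M-V/def2-TZVP//B3LYP-D3(BJ)/def2-SVP in the gas phase. On the climb itself, the blind forecast of 18.5 kcal/mol for the barrier in electronic energy above the separated molecules at ωB97M-V/def2-TZVP//B3LYP-D3(BJ)/def2-SVP in the gas phase was 2.0 kcal/mol too high, which counts as a hit.

A chemist planning a reaction will soon ask which kind of energy that figure is. With zero-point energy included, the saddle point shows a barrier that comes to 17.7 kcal/mol above the separated molecules, in electronic energy with zero-point energy at ωB97M-V/def2-TZVP//B3LYP-D3(BJ)/def2-SVP in the gas phase. Enthalpy gives a barrier that comes to 17.2 kcal/mol above the separated molecules, in enthalpy at ωB97M-V/def2-TZVP//B3LYP-D3(BJ)/def2-SVP in the gas phase. Free energy then brings a barrier that comes to 31.2 kcal/mol above the separated molecules, in free energy (harmonic, 1 atm) at ωB97M-V/def2-TZVP//B3LYP-D3(BJ)/def2-SVP in the gas phase. Treating the low modes after Grimme brings a barrier that comes to 31.7 kcal/mol above the separated molecules, in free energy (low modes after Grimme, 1 atm) at ωB97M-V/def2-TZVP//B3LYP-D3(BJ)/def2-SVP in the gas phase.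

The standard state is the fixed concentration of every dissolved species to which a free energy is referred. On the molar scale the harmonic treatment gives a barrier that comes to 29.3 kcal/mol above the separated molecules, in free energy (harmonic, 1 M) at ωB97M-V/def2-TZVP//B3LYP-D3(BJ)/def2-SVP in the gas phase. The low-mode treatment on that scale gives a barrier that comes to 29.8 kcal/mol above the separated molecules, in free energy (low modes after Grimme, 1 M) at ωB97M-V/def2-TZVP//B3LYP-D3(BJ)/def2-SVP in the gas phase.

So far every count began at the separated molecules. The two partners also form a complex, and counting from it gives a barrier that comes to 24.3 kcal/mol above the complex of the two partners, in electronic energy at ωB97M-V/def2-TZVP//B3LYP-D3(BJ)/def2-SVP in the gas phase. The same zero in free energy gives a barrier that comes to 26.6 kcal/mol above the complex of the two partners, in free energy (harmonic, 1 atm) at ωB97M-V/def2-TZVP//B3LYP-D3(BJ)/def2-SVP in the gas phase. The two zeros can also be set side by side directly. Counted from the complex of the two partners the barrier in electronic energy at B3LYP-D3(BJ)/def2-SVP in the gas phase is 10.3 kcal/mol higher than counted from the separated molecules. The depth of the complex is no sharp number here: in a double-zeta basis close partners borrow each other's basis functions, and that lowers both the complex and the transition state by a few kcal/mol against the separated molecules.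

Now to where the step leads. The path closes with a reaction energy that comes to -43.6 kcal/mol between the minima at the two ends of the path, in electronic energy at ωB97M-V/def2-TZVP//B3LYP-D3(BJ)/def2-SVP in the gas phase. The path also shows a reaction energy that comes to -40.0 kcal/mol between the minima at the two ends of the path, in electronic energy at B3LYP-D3(BJ)/def2-SVP in the gas phase. The full step comes with a reaction energy that comes to -51.4 kcal/mol between the separate, relaxed molecules of the two sides, in electronic energy at ωB97M-V/def2-TZVP//B3LYP-D3(BJ)/def2-SVP in the gas phase. The blind forecast of -42.0 kcal/mol for the reaction energy in electronic energy between the separate, relaxed molecules of the two sides at ωB97M-V/def2-TZVP//B3LYP-D3(BJ)/def2-SVP in the gas phase was 9.4 kcal/mol too high.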